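`C[Si:3](C)(C)[C:6](c1cccc(Cl)c1)=[O:5]`

The carbonyl carbon C6 in `C[Si:3](C)(C)[C:6](c1cccc(Cl)c1)=[O:5]>>C[Si:3](C)(C)[O:5][C:6]c1cccc(Cl)c1` bears two groups besides its oxygen O5: a trimethylsilyl group, attached through Si3, and a meta-chlorophenyl ring. As drawn, from left to right, this step is a 1,2-shift of silicon from carbon to oxygen in an acylsilane. The reactant is an aroyl silane: Si3 carries three methyl groups and C6, and O5 is bonded to C6 alone, by a double bond. The product is an isomer of the reactant, a siloxycarbene, and no atom on either side carries a formal charge. In this molecule O5 is two-coordinate and links Si3 to C6. C6 has two single bonds, one to O5 and one to the ring, and carries no hydrogen, which makes it the carbene centre as drawn. Si3-O5 forms as the new bond on the product side. Si3-C6 breaks, and silicon is bonded to three methyl carbons and O5 in the product. C6-O5 drops to a single bond. The ring is a six-membered carbon ring, and its chlorine stands on the carbon meta to the ring carbon bonded to C6. A reaction energy is the difference between the reactant and the product, each at its lowest located minimum; one set of geometries, optimised at B3LYP-D3(BJ)/def2-SVP, serves both levels; the energies are electronic, in the gas phase. This step's reaction energy is 25.3 kcal/mol at B3LYP/def2-SVP and 28.2 kcal/mol at B3LYP-D3(BJ)/def2-SVP; the shift is +2.9 kcal/mol. For this class (105 counted steps), the shift has its median at +1.8 kcal/mol; +0.9 kcal/mol to +2.8 kcal/mol holds eight of ten; among those counted, this step lies over that span. For a further step in this class, its reaction energy at B3LYP/def2-SVP plus 1.8 kcal/mol stands for the one at B3LYP-D3(BJ)/def2-SVP, with a margin of 1.0 kcal/mol (how far that span reaches from its median); the margin is on the shift between the two levels alone, not on how accurate either level is. Applied to this step, the rule turns 25.3 kcal/mol into 27.1 kcal/mol (plus 1.8 kcal/mol), where B3LYP-D3(BJ)/def2-SVP gives 28.2 kcal/mol; the two values lie 1.1 kcal/mol apart, outside the margin.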